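Look first at what sits on the reacting atoms in `CC(C)(OC(F)(F)F)[C:7]#[CH:5].C[S:3][OH:8]>>CC(C)(OC(F)(F)F)/[CH:7]=[CH:5]/[S@:3](C)=[O:8]`. C7 is an alkyne carbon, and it carries a carbon that bears two methyl groups and a trifluoromethoxy group. C5, at the other end of the triple bond, carries one hydrogen and nothing else. In the second molecule, S3 carries a methyl group and O8, and O8 carries H8. What has to happen can be read from the two sides: C7-H8 forms, C5-S3 forms and O8-H8 breaks. C7-C5 is drawn triple on the left and double on the right, and O8 stays on S3 throughout, with S3-O8 going from single to double. As drawn, from left to right, this step is a syn addition of a sulfenic acid to an alkyne over five centres, giving the vinyl sulfoxide.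

A sceptic wants three things settled before trusting any figure for this step. How high is the saddle point? How much energy separates the two sides? And what happens to each answer when another level is applied to the very same structures? The saddle point and the minima on both sides were optimised at B3LYP-D3(BJ)/def2-SVP, and every other level here is a single point on that set of structures.

The level here is B3LYP-D3(BJ)/def2-SVP in the gas phase and the kind of energy electronic energy, save where another is named; a barrier is measured from the separated molecules. Start with the geometry's own level, which puts the saddle point at a 5.4 kcal/mol barrier at B3LYP-D3(BJ)/def2-SVP in the gas phase, in electronic energy, above the separated molecules. Between the two sides it has a -29.1 kcal/mol reaction energy at B3LYP-D3(BJ)/def2-SVP in the gas phase, in electronic energy, between the separate, relaxed molecules of the two sides.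

Is that barrier tied to the level that supplied it? Test it with the level that keeps the basis set. Here the calculation has an 11.6 kcal/mol barrier at B3LYP/def2-SVP//B3LYP-D3(BJ)/def2-SVP in the gas phase, in electronic energy, above the separated molecules. For the two sides, the same level brings a -22.7 kcal/mol reaction energy at B3LYP/def2-SVP//B3LYP-D3(BJ)/def2-SVP in the gas phase, in electronic energy, between the separate, relaxed molecules of the two sides. How large is the shift, stated exactly? Set against B3LYP-D3(BJ)/def2-SVP, B3LYP/def2-SVP//B3LYP-D3(BJ)/def2-SVP raises the barrier, counted from the separated molecules, by 6.2 kcal/mol, both in electronic energy in the gas phase.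

Two further levels remain, each with another functional and another basis set. The next one puts the saddle point at an 11.8 kcal/mol barrier at M06-2X/def2-TZVP//B3LYP-D3(BJ)/def2-SVP in the gas phase, in electronic energy, above the separated molecules. Its figure for the two sides is a -31.2 kcal/mol reaction energy at M06-2X/def2-TZVP//B3LYP-D3(BJ)/def2-SVP in the gas phase, in electronic energy, between the separate, relaxed molecules of the two sides. Once again the shift needs stating: set against B3LYP-D3(BJ)/def2-SVP, M06-2X/def2-TZVP//B3LYP-D3(BJ)/def2-SVP raises the barrier, counted from the separated molecules, by 6.4 kcal/mol, both in electronic energy in the gas phase.

One level is left to ask. It assigns the saddle point an 11.0 kcal/mol barrier at ωB97M-V/def2-TZVP//B3LYP-D3(BJ)/def2-SVP in the gas phase, in electronic energy, above the separated molecules. Across the step it has a -34.1 kcal/mol reaction energy at ωB97M-V/def2-TZVP//B3LYP-D3(BJ)/def2-SVP in the gas phase, in electronic energy, between the separate, relaxed molecules of the two sides. The last shift completes the account: set against B3LYP-D3(BJ)/def2-SVP, ωB97M-V/def2-TZVP//B3LYP-D3(BJ)/def2-SVP raises the barrier, counted from the separated molecules, by 5.6 kcal/mol, both in electronic energy in the gas phase.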